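The two reactants are the same in both channels: an alkene of two methylene groups, `C=C`, and a second alkene, `CC(C)=CN`, whose double bond carries two methyl groups on one carbon and, on the other, one hydrogen and an amino group. Both molecules have hydrogens on or beside a double bond, and both have a double bond that can take up two hydrogens. This is the fork.

Channel 2 reads `[CH2:10]=[CH2:8].C[C:7](C)=[CH:3]N>>[CH:10]#[CH:8].C[CH:7](C)[CH2:3]N`. Here C10-H10 breaks and C8-H8 breaks in the two-carbon alkene, while C7-H10 forms at the carbon bearing the two methyl groups and C3-H8 forms at the carbon bearing the amino group. The products are `C#C` and `CC(C)CN`.

Channel 1 reads `[CH2:10]=[CH2:8].CC(C)=[CH:3][NH2:6]>>[CH3:8][CH3:10].CC(C)=[C:3]=[NH:6]`. The hydrogens go the other direction: C3-H3 breaks and N6-H6 breaks in the amino-substituted alkene, C8-H3 forms and C10-H6 forms on the two methylene carbons. The products are `CC` and `CC(C)=C=N`. In each channel the reacting atoms form a ring of six atoms at the transition state.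

From the structures alone, the forecaster reasoned that the nitrogen lone pair and the two methyl groups would help the cumulated product of channel 1. It thought that turning the small alkene into its saturated counterpart should be a favourable conversion. It also judged that the bond from nitrogen to hydrogen would be comparatively easy to give up. For channel 2 the forecaster pictured a demanding distortion, in which the remaining hydrogens would have to bend toward linearity while the carbon-carbon bond would have to contract. The forecaster argued that the amino-substituted double bond should be a reluctant taker of hydrogens. The forecaster expected that channel 1 would have the lower barrier, by a clear gap.

A word on conventions: what follows is electronic energy at B3LYP-D3/TZVP in the gas phase wherever nothing else is named, with each barrier counted from the separate reactants, each as the data set optimised it on its own. The energies are the RGD1 data set's own, at B3LYP-D3/TZVP; the set assigned each saddle point to its reaction with a trained classifier and reports no path followed from any of them at a DFT level; bond orders and charges are ours, at B3LYP-D3(BJ)/def2-SVP on the data set's geometries. As to which barrier lies below the other, the blind forecast that channel 1 would have the lower barrier holds: the barrier in electronic energy at B3LYP-D3/TZVP in the gas phase (above the separate reactants, each as the data set optimised it on its own) on channel 2, 63.4 kcal/mol, is higher than that on channel 1, 47.7 kcal/mol. On the size of the difference, the blind forecast of 12.0 kcal/mol for the gap by which channel 1 would lie below the other, both barriers taken in electronic energy at B3LYP-D3/TZVP in the gas phase (above the separate reactants, each as the data set optimised it on its own), came out 3.7 kcal/mol too small.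

The geometry of each saddle point comes next. The optimised structure of channel 2 shows 1.24 Å for C7-H10 and 1.39 Å for C3-H8 and 1.57 Å for C10-H10 and 1.34 Å for C8-H8 at the transition state of channel 2. Among its two breaking bonds, C10-H10 at the transition state of channel 2, 1.57 Å, is longer than C8-H8, 1.34 Å. In channel 1 the four distances are 1.39 Å for C8-H3 and 1.31 Å for C10-H6 and 1.29 Å for C3-H3 and 1.37 Å for N6-H6 at the transition state of channel 1.

Lengths of different kinds of bond are awkward to set side by side, and bond orders serve here; by bond order is meant the Wiberg bond order in the IAO basis, at B3LYP-D3(BJ)/def2-SVP on the data set's geometries. In channel 2, at the transition state of channel 2, C10-H10 is further along than C8-H8, and C7-H10 is further along than C8-H8 at the transition state of channel 2. For the hydrogen handed over from C3 in channel 1, C3-H3 and C8-H3 are about equally far along at the transition state of channel 1. The calculation assigns a synchronicity of 0.89 at the transition state of channel 2 and a synchronicity of 0.94 at the transition state of channel 1. Averaged over the four bonds, the mean share of their change in bond order that the four forming and breaking bonds have made at the transition state of channel 2, 58%, is larger than that at the transition state of channel 1, 50%. On the position of the saddle points, the transition state is central in both channels.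

The two product sides differ as well: the reaction energy in electronic energy at B3LYP-D3/TZVP in the gas phase (between the molecules of the two sides, each as the data set optimised it on its own) on channel 2, 21.7 kcal/mol, is higher than that on channel 1, -1.3 kcal/mol.

That leaves the verdict on the barriers themselves: channel 1 has the lower barrier of the two channels told here, and the barrier in electronic energy at B3LYP-D3/TZVP in the gas phase (above the separate reactants, each as the data set optimised it on its own) of channel 2 lies 15.7 kcal/mol above that of channel 1.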